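`O=[c:6]1[o:9][c:2](-c2ccc(Br)o2)[n:7][s:1]1`

The starting heterocycle is a five-membered ring of sulfur, nitrogen, oxygen and two carbons, with a carbonyl group as one ring member and a bromofuran ring as its substituent. The labels place these groups: C6 is the carbonyl carbon and stands between S1 and O9, C2 bears the bromofuran ring and stands between O9 and N7, and S1 is bonded to N7. Drawn in full, the step is `O=[c:6]1[o:9][c:2](-c2ccc(Br)o2)[n:7][s:1]1>>O=[C:6]=[O:9].Brc1ccc([C:2]#[N+:7][S-:1])o1`. The step drawn here, read from left to right, is a loss of carbon dioxide from a 1,3,4-oxathiazol-2-one to a nitrile sulfide. Two ring bonds break, C2-O9 and S1-C6. C6-O9 rises to a double bond, and C6 and O9 leave with the carbonyl oxygen as carbon dioxide. In the other fragment, C2 and N7 are drawn with a triple bond, N7 with a positive formal charge and S1 with a negative one. The bromofuran ring stays on C2 throughout.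

How high does the saddle point between these two ends lie? Does one number describe it, and how does that number read in another kind of energy or at another level? In what follows, the level is ωB97M-V/def2-TZVP//B3LYP-D3(BJ)/def2-SVP in the gas phase and the energies are given in electronic energy, unless something else is named; a barrier is counted from the reactant at its lowest located minimum. The calculation places the saddle point at a barrier of 43.8 kcal/mol in electronic energy above the reactant at its lowest located minimum at ωB97M-V/def2-TZVP//B3LYP-D3(BJ)/def2-SVP in the gas phase. The next kind of energy gives a barrier of 41.7 kcal/mol in electronic energy with zero-point energy above the reactant at its lowest located minimum at ωB97M-V/def2-TZVP//B3LYP-D3(BJ)/def2-SVP in the gas phase. Thermal terms then lead to a barrier of 42.2 kcal/mol in enthalpy above the reactant at its lowest located minimum at ωB97M-V/def2-TZVP//B3LYP-D3(BJ)/def2-SVP in the gas phase.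

The free energy of activation is the difference in Gibbs free energy between the transition state and the reactant, the quantity that enters the rate constant. The harmonic treatment yields a barrier of 39.6 kcal/mol in free energy (harmonic, 1 atm) above the reactant at its lowest located minimum at ωB97M-V/def2-TZVP//B3LYP-D3(BJ)/def2-SVP in the gas phase. A different handling of the soft vibrations yields a barrier of 40.4 kcal/mol in free energy (low modes after Grimme, 1 atm) above the reactant at its lowest located minimum at ωB97M-V/def2-TZVP//B3LYP-D3(BJ)/def2-SVP in the gas phase. The choice of standard state comes next, and the harmonic treatment there has a barrier of 39.6 kcal/mol in free energy (harmonic, 1 M) above the reactant at its lowest located minimum at ωB97M-V/def2-TZVP//B3LYP-D3(BJ)/def2-SVP in the gas phase. The corresponding figure with the soft vibrations handled the other way is a barrier of 40.4 kcal/mol in free energy (low modes after Grimme, 1 M) above the reactant at its lowest located minimum at ωB97M-V/def2-TZVP//B3LYP-D3(BJ)/def2-SVP in the gas phase.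

What do other levels make of the same geometries? Keeping the structures of the saddle point and of the minima on both sides as B3LYP-D3(BJ)/def2-SVP gave them, the barrier in electronic energy above the reactant at its lowest located minimum in the gas phase is 35.3 kcal/mol at B3LYP-D3(BJ)/def2-SVP, 35.2 kcal/mol at B3LYP-D3(BJ)/def2-TZVP, 43.0 kcal/mol at PBE0-D3(BJ)/def2-TZVP and 43.8 kcal/mol at ωB97M-V/def2-TZVP. First the basis: set against B3LYP-D3(BJ)/def2-SVP, B3LYP-D3(BJ)/def2-TZVP//B3LYP-D3(BJ)/def2-SVP moves the barrier, counted from the reactant at its lowest located minimum, by 0.1 kcal/mol, which counts as about the same, both in electronic energy in the gas phase. Then the functional: set against B3LYP-D3(BJ)/def2-SVP, PBE0-D3(BJ)/def2-TZVP//B3LYP-D3(BJ)/def2-SVP raises the barrier, counted from the reactant at its lowest located minimum, by 7.7 kcal/mol, both in electronic energy in the gas phase.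

The step ends with a reaction energy in electronic energy between the minima at the two ends of the path at ωB97M-V/def2-TZVP//B3LYP-D3(BJ)/def2-SVP in the gas phase that comes to 17.9 kcal/mol. The geometry's own level has a reaction energy in electronic energy between the minima at the two ends of the path at B3LYP-D3(BJ)/def2-SVP in the gas phase that comes to 7.6 kcal/mol.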